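Which bonds have to be made and broken in `CC(=O)c1ccc([C:4]2=[C:8](C#N)[C@@H:7]3O[C@H:1]2[CH:3]=[CH:5]3)cc1>>CC(=O)c1ccc(-[c:4]2[c:8](C#N)[cH:7]o[cH:1]2)cc1.[CH:5]#[CH:3]`, and what stands on each side?

C7-C5 and C1-C3 are the two bonds that break. The step drawn here, read from left to right, is a retro-Diels-Alder loss of an alkyne from a 7-oxanorbornadiene to a furan.

On the left stands one molecule, `CC(=O)c1ccc([C:4]2=[C:8](C#N)[C@H:7]3[CH:5]=[CH:3][C@@H:1]2O3)cc1`, a bicycle in which an oxygen atom bridges a six-membered carbon ring. Its two bridgehead carbons are C1 and C7, each with one hydrogen. That ring holds two double bonds, C8-C4 and C3-C5, and C3 and C5 each carry one hydrogen. C4 bears a phenyl ring with an acetyl group para to the attachment, and C8 bears the cyano group. C7-C5 stands next to the cyano-bearing C8, and C1-C3 next to the aryl-bearing C4.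

On the right stand two molecules. The first, `CC(=O)c1ccc(-c2cocc2C#N)cc1`, is a furan, and the oxygen bridge of the reactant is now its ring oxygen. The second, `[CH:5]#[CH:3]`, is acetylene, made of C3 and C5 with their hydrogens.

As for bonds to be made, the drawing holds none between atoms that were apart; what it holds are changes of order between atoms already joined. Drawn with alternating bonds, the furan shows them: C7-C8 rises to a double bond, C4-C1 rises to a double bond, and C8-C4 drops to a single bond. In the departing acetylene, C3-C5 rises to a triple bond.

The class is one in which one molecule becomes two; the two reaction energies told here are taken between the separate, relaxed molecules of the two sides, as the product side's energy less the reactant side's; everything here is at B3LYP-D3(BJ)/def2-SVP in the gas phase, the geometries and harmonic frequencies too. This step's reaction energy: 19.4 kcal/mol in electronic energy, 15.1 kcal/mol with zero-point energy; the correction is -4.3 kcal/mol. Zero-point energy is what vibrations hold even at absolute zero; one molecule ends as two, so some vibrations have turned into free motion, and the product side holds less zero-point energy. Class aside, over 8,144 computed steps in which one molecule becomes two, none larger than 24 non-hydrogen atoms, around a median of -3.8 kcal/mol, four in five of the corrections lie from -5.0 kcal/mol to -2.4 kcal/mol; a step of an unknown class can go by this: take 3.8 kcal/mol off its electronic reaction energy, give or take 1.4 kcal/mol. Within the class, over 242 counted steps, the correction has its median at -3.8 kcal/mol; -4.4 kcal/mol to -3.0 kcal/mol holds four of five; the step told here stands inside that range. On a further step of the class the estimate of the reaction energy with zero-point energy is its electronic reaction energy less 3.8 kcal/mol, give or take 0.8 kcal/mol (how far that range reaches from its median); a margin here is on the correction alone, not on the reaction energy's own accuracy. For this step the count of molecules alone leads to 15.6 kcal/mol, the calculation to 15.1 kcal/mol: a gap of 0.5 kcal/mol, inside the count's margin of 1.4 kcal/mol. With the class known, 19.4 kcal/mol less 3.8 kcal/mol comes to 15.6 kcal/mol, which leaves 0.5 kcal/mol to the computed 15.1 kcal/mol, inside the class's margin of 0.8 kcal/mol; of the two rules neither lands nearer.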